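The case begins with the structures as drawn. In the reactant `C/[C:3](O)=[C:4](\N)[C:6](N)=[O:2]`, C3 carries a methyl group and a hydroxyl group and is joined by a double bond to C4. C4 carries an amino group and is joined by a single bond to C6, the carbon of a primary amide whose oxygen is O2. The reacting atoms thus make up a chain that runs from C3 by way of C4 and C6 to O2, and every carbon of that chain bears a substituent with oxygen or nitrogen.

In the product `C[C@@:3]1(O)[O:2][C:6](N)=[C:4]1N`, the two ends of this chain are linked. The bond C3-O2 forms. The bond C4-C3 drops to a single bond, C6-C4 rises to a double bond, and C6-O2 drops to a single bond. C3 ends as a carbon with four single bonds, to the methyl group, the hydroxyl group, O2 and C4, and it is now a stereocentre. At the saddle point the reacting atoms form a ring of four atoms.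

What the drawing leaves open is the energy. How high is the climb to this saddle point, and where does the product lie against the reactant? And how does each answer move when the same stationary points are evaluated at another level? For what comes next, energies are given in electronic energy at B3LYP-D3(BJ)/def2-SVP in the gas phase, unless something else is named, and a barrier is counted from the minimum at the reactant end of the path. The geometry's own level yields a barrier of 58.9 kcal/mol in electronic energy above the minimum at the reactant end of the path at B3LYP-D3(BJ)/def2-SVP in the gas phase. For the product side the calculation gives a reaction energy of 50.5 kcal/mol in electronic energy between the minima at the two ends of the path at B3LYP-D3(BJ)/def2-SVP in the gas phase.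

From here the discussion goes on one functional at a time. The related functional in the same basis set comes next, and the calculation gives a barrier of 58.8 kcal/mol in electronic energy above the minimum at the reactant end of the path at B3LYP/def2-SVP//B3LYP-D3(BJ)/def2-SVP in the gas phase. For this change, going from B3LYP-D3(BJ)/def2-SVP to B3LYP/def2-SVP//B3LYP-D3(BJ)/def2-SVP, in electronic energy in the gas phase, moves the barrier, counted from the minimum at the reactant end of the path, by 0.0 kcal/mol, which counts as about the same. The matching value for the whole step is a reaction energy of 49.5 kcal/mol in electronic energy between the minima at the two ends of the path at B3LYP/def2-SVP//B3LYP-D3(BJ)/def2-SVP in the gas phase.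

Two further functionals are available in a second basis set. For one of them the calculation gives a barrier of 57.8 kcal/mol in electronic energy above the minimum at the reactant end of the path at M06-2X/def2-TZVP//B3LYP-D3(BJ)/def2-SVP in the gas phase, and alongside it a reaction energy of 43.7 kcal/mol in electronic energy between the minima at the two ends of the path at M06-2X/def2-TZVP//B3LYP-D3(BJ)/def2-SVP in the gas phase. For the other, the calculation gives a barrier of 54.9 kcal/mol in electronic energy above the minimum at the reactant end of the path at ωB97M-V/def2-TZVP//B3LYP-D3(BJ)/def2-SVP in the gas phase. Its value for the whole step is a reaction energy of 43.4 kcal/mol in electronic energy between the minima at the two ends of the path at ωB97M-V/def2-TZVP//B3LYP-D3(BJ)/def2-SVP in the gas phase. Against the geometry's own level, going from B3LYP-D3(BJ)/def2-SVP to ωB97M-V/def2-TZVP//B3LYP-D3(BJ)/def2-SVP, in electronic energy in the gas phase, lowers the barrier, counted from the minimum at the reactant end of the path, by 4.0 kcal/mol.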